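`C[C@@H:9]1[C:6](=O)[NH:3][C@@H:4]1C`

Groups on the drawing, for later me: C9 carries a methyl group and one hydrogen and is bonded to the carbonyl carbon C6; C4 carries a methyl group and one hydrogen and is bonded to the nitrogen N3, which has a hydrogen of its own.

The step as drawn: `C[C@@H:9]1[C:6](=O)[NH:3][C@@H:4]1C>>[H]/[N:3]=[CH:4]\C.C[CH:9]=[C:6]=O`.

Its class: steps of two public data sets, computed anew, in which bonds between the same elements form, break and change their order in the same pattern.

The reactant is a four-membered lactam, a cyclic amide with a methyl group on each of its two saturated ring carbons. Its ring runs N3, C4, C9, C6 and back to N3, which gives four ring bonds: N3-C4, C4-C9, C9-C6 and N3-C6. The carbonyl oxygen stands on C6, outside the ring. C4 and C9 are both drawn as stereocentres. All species are neutral, with no formal charges anywhere.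

Two bonds break. C4-C9 is the carbon-carbon bond between the two methyl-bearing ring carbons. N3-C6 is the amide bond. These two lie opposite each other in the ring and share no atom, so one molecule falls into two pieces. No new bond joins atoms that were apart in the reactant. At the saddle point the reacting atoms form a ring of four atoms.

What is new on the product side is two double bonds, with no ring left in either molecule. C4-N3 rises to a double bond, giving the imine, where N3 still bears its hydrogen and C4 its methyl group and hydrogen. C9-C6 rises to a double bond, giving methylketene, where C6 now bears two double bonds, one to C9 and one to its oxygen. Neither C4 nor C9 is a stereocentre any longer.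

Geometries from B3LYP-D3(BJ)/def2-SVP; on them electronic energies in the gas phase, barriers from the minimum at the reactant end of the path.

This step's barrier is 63.0 kcal/mol at M06-2X/def2-TZVP and 64.6 kcal/mol at ωB97M-V/def2-TZVP: it moves by +1.6 kcal/mol.

For that change the class's median is +0.6 kcal/mol over 85 steps computed alike; eight of ten lie between -0.3 kcal/mol and +1.7 kcal/mol; this step lies inside that span.

In eight of ten or more of these steps the class's median, added to the barrier at M06-2X/def2-TZVP, gave the barrier at ωB97M-V/def2-TZVP to within 1.1 kcal/mol: on a next step of the class computed alike allow for that much.

For this step the sum is 63.6 kcal/mol and the barrier at ωB97M-V/def2-TZVP 64.6 kcal/mol: 1.0 kcal/mol apart, within the allowance; without the median added the miss is 1.6 kcal/mol; this step is itself among the 85 steps counted.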